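In `COC(=O)C[N+:4](=[CH2:7])[O-:3].C[C:6](C)=[CH2:8]>>COC(=O)C[N:4]1[CH2:7][CH2:8][C:6](C)(C)[O:3]1` two bonds have to be made, C7-C8 and O3-C6, and none has to be broken outright. As drawn, from left to right, this step is a 1,3-dipolar cycloaddition of a nitrone to an alkene. The nitrone carries a formal positive charge on N4 and a formal negative charge on O3. N4 is double-bonded to the methylene carbon C7, single-bonded to O3, and joined through a further methylene group to the ester group. The alkene has a methylene end, C8, double-bonded to C6, and C6 bears two methyl groups. C7-N4 drops to a single bond, and C8-C6 drops to a single bond. The new links run from C7 to C8 and from O3 to C6, so the methylene end of the alkene joins the methylene carbon of the nitrone, and the nitrone oxygen joins the carbon with the two methyl groups. The drawn product has lost both formal charges and holds a five-membered ring, running N4, C7, C8, C6, O3 and back to N4. The nitrone contributes the three atoms C7, N4 and O3 to this ring, and the alkene contributes the two atoms C8 and C6. The ester side chain stays on N4, and the two methyl groups stay on C6.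

What the structures leave open is the energy along the way. Unless the sentence names something else, read every energy as electronic energy at B3LYP-D3(BJ)/def2-SVP in the gas phase and every barrier as measured from the complex of the two partners. By bond order is meant the Wiberg bond order in the IAO basis. The atoms to look at are C7 and C8, and O3 and C6. In the calculation, 3% of the way along the stretch of the path in which the bonds change, the electronic energy at B3LYP-D3(BJ)/def2-SVP in the gas phase lies 5.4 kcal/mol above the complex of the two partners; C7-C8 measures 2.69 Å (bond order 0.07), O3-C6 measures 2.57 Å (0.06). Where does the transition state lie? The transition state comes at 42% of the stretch of the path in which the bonds change. The path runs in one stage. How high is the barrier at that point? The calculation arrives at a barrier that comes to 13.2 kcal/mol in electronic energy above the complex of the two partners at B3LYP-D3(BJ)/def2-SVP in the gas phase. Beside it stands a barrier that comes to 17.1 kcal/mol in electronic energy above the complex of the two partners at ωB97M-V/def2-TZVP//B3LYP-D3(BJ)/def2-SVP in the gas phase. And how far have the two forming bonds come at the transition state? At the transition state the two forming bonds stand, on average, at 34% of their change in bond order; under 40% counts as early and over 60% as late, so it is early; the per cent of the stretch measures something else, the place on the way. The path then passes the transition state, and the eye returns to C7-C8 and O3-C6. On the computed path, 48% of the way along the stretch of the path in which the bonds change, the electronic energy at B3LYP-D3(BJ)/def2-SVP in the gas phase lies 12.7 kcal/mol above the complex of the two partners; C7-C8 measures 2.09 Å (bond order 0.50), O3-C6 measures 2.16 Å (0.34). At 48% of that stretch the path is not yet at its end: the energy there lies 40.1 kcal/mol above the minimum at the product end of the path. The whole path carries a reaction energy of -27.4 kcal/mol in electronic energy between the minima at the two ends of the path at B3LYP-D3(BJ)/def2-SVP in the gas phase.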